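The bonds to make and break can be read straight off `N#CC[N:3]=[N+:5]=[N-:7].Brc1ccc([C:6]#[CH:1])cc1>>N#CC[n:3]1[n:5][n:7][cH:1][c:6]1-c1ccc(Br)cc1`: N3-C6 and N7-C1 form, and nothing is drawn as breaking outright. N3 is the azide nitrogen that carries the cyanomethyl group, N5 is the middle nitrogen, and N7 is the terminal nitrogen. C6 is the alkyne carbon that carries the bromophenyl ring, and C1 is the terminal alkyne carbon with its hydrogen. The azide chain and the C6-C1 triple bond supply all the atoms of the five-membered ring in the product, where the bromophenyl ring on C6 stands right beside the cyanomethyl group on N3. As drawn, from left to right, this step is a 1,3-dipolar cycloaddition of an azide to an alkyne.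

At the saddle point the reacting atoms form a ring of five atoms. That saddle point and the minima on both sides were optimised at B3LYP-D3(BJ)/def2-SVP, and each other level here is a single point on those geometries. As somebody thinking of putting these two partners in a flask, I have two questions. How high is the barrier, and how far does that number differ from one level to the next? The same goes for the energy of the whole step.

Unless something else is named, barriers are counted from the separated molecules and given in electronic energy, in the gas phase, at B3LYP-D3(BJ)/def2-SVP. The calculation gives a barrier of 11.6 kcal/mol at B3LYP-D3(BJ)/def2-SVP in the gas phase, in electronic energy, above the separated molecules. The finished ring comes with a reaction energy of -73.6 kcal/mol at B3LYP-D3(BJ)/def2-SVP in the gas phase, in electronic energy, between the separate, relaxed molecules of the two sides.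

Start the single points with M06-2X/6-31G(d). What does it make of the barrier? It returns a barrier of 16.0 kcal/mol at M06-2X/6-31G(d)//B3LYP-D3(BJ)/def2-SVP in the gas phase, in electronic energy, above the separated molecules. Set against the geometry's own level, going from B3LYP-D3(BJ)/def2-SVP to M06-2X/6-31G(d)//B3LYP-D3(BJ)/def2-SVP, in electronic energy in the gas phase, raises the barrier, counted from the separated molecules, by 4.4 kcal/mol. Carried through to the product, this single point yields a reaction energy of -78.2 kcal/mol at M06-2X/6-31G(d)//B3LYP-D3(BJ)/def2-SVP in the gas phase, in electronic energy, between the separate, relaxed molecules of the two sides.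

The next basis set with the same method makes M06-2X/def2-TZVP. Here the computed climb is a barrier of 20.7 kcal/mol at M06-2X/def2-TZVP//B3LYP-D3(BJ)/def2-SVP in the gas phase, in electronic energy, above the separated molecules. And the distance from the starting number? Going from B3LYP-D3(BJ)/def2-SVP to M06-2X/def2-TZVP//B3LYP-D3(BJ)/def2-SVP, in electronic energy in the gas phase, raises the barrier, counted from the separated molecules, by 9.1 kcal/mol. For the finished ring I read a reaction energy of -69.6 kcal/mol at M06-2X/def2-TZVP//B3LYP-D3(BJ)/def2-SVP in the gas phase, in electronic energy, between the separate, relaxed molecules of the two sides.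

Then comes the other method, first as ωB97X-D/def2-SVP. Its answer for the climb is a barrier of 15.6 kcal/mol at ωB97X-D/def2-SVP//B3LYP-D3(BJ)/def2-SVP in the gas phase, in electronic energy, above the separated molecules. Going from B3LYP-D3(BJ)/def2-SVP to ωB97X-D/def2-SVP//B3LYP-D3(BJ)/def2-SVP, in electronic energy in the gas phase, raises the barrier, counted from the separated molecules, by 4.0 kcal/mol. The whole step stands at a reaction energy of -80.5 kcal/mol at ωB97X-D/def2-SVP//B3LYP-D3(BJ)/def2-SVP in the gas phase, in electronic energy, between the separate, relaxed molecules of the two sides.

The final entry on my list is ωB97X-D/def2-TZVP. It assigns the saddle point a barrier of 19.5 kcal/mol at ωB97X-D/def2-TZVP//B3LYP-D3(BJ)/def2-SVP in the gas phase, in electronic energy, above the separated molecules. Going from B3LYP-D3(BJ)/def2-SVP to ωB97X-D/def2-TZVP//B3LYP-D3(BJ)/def2-SVP, in electronic energy in the gas phase, raises the barrier, counted from the separated molecules, by 7.9 kcal/mol. What does the finished ring come to here? This last single point returns a reaction energy of -72.3 kcal/mol at ωB97X-D/def2-TZVP//B3LYP-D3(BJ)/def2-SVP in the gas phase, in electronic energy, between the separate, relaxed molecules of the two sides.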